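Question: in the fragmentation `O=[CH:9][CH:5](O)[CH:6]=O>>O=[CH2:6].O=[C:9]=[CH:5]O`, which bonds change, what does the saddle point look like, and how high is the barrier?

Begin with the groups on the reacting atoms. In the reactant `O=[CH:9][CH:5](O)[CH:6]=O` the central carbon C5 bears a hydroxyl group and two aldehyde groups. One aldehyde carbon is C9, which holds the hydrogen H9. The other aldehyde carbon is C6. The products are `O=[CH2:6]` and `O=[C:9]=[CH:5]O`. Between the two drawings C6-H9 forms, C9-H9 breaks and C5-C6 breaks. C5-C9 rises to a double bond. The reacting atoms C9, C5, C6 and H9 form a ring of four atoms at the transition state.

What would one expect from the structures alone? The forecaster reasoned that a hydrogen handed over within so tight a ring, coupled to carbon-carbon cleavage in a neutral closed-shell molecule, should be costly. It reasoned that orbital overlap should be poor. The forecaster thought that the lone pair of the hydroxyl group on C5 would stabilise the transition state somewhat. For the geometry, the forecaster expected C5-C6 to be strongly stretched, since it pictured the carbon fragments parting while the hydrogen was still in flight. It thought that C9-H9 would be only partly broken because the hydrogen should sit between two carbons in the tight ring. By loss of bond order the forecaster expected the carbon-carbon cleavage to be further along than the departure of the hydrogen.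

The data set of Grambow, Pattanaik and Green gives the saddle point and the energies at B97-D3/def2-mSVP: electronic energies with zero-point energy in the gas phase, each side as the set optimised it, the molecules of a side together as one complex. Ours, at B3LYP-D3(BJ)/def2-SVP on the set's geometries, are the bond orders (Wiberg, IAO basis), the IAO charges and any energy named at that level. The set checked that the motion of the imaginary mode fits the bonds that change, and it reports no path followed down from the saddle point.

How long are the three bonds at the saddle point? The optimised structure has 1.28 Å for C6-H9 and 1.69 Å for C9-H9 and 1.70 Å for C5-C6 at the transition state. For reference, the calculation has C9-H9 at 1.12 Å in the reactant and C5-C6 at 1.53 Å. On the bond from C9 to the hydrogen, the blind forecast of 1.40 Å for C9-H9 at the transition state was 0.29 Å too short. The forecast of 2.10 Å for C5-C6 was 0.40 Å too long.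

How far has each bond come? By bond order, C9-H9 stands at 73% of its change in bond order, and C5-C6 stands at 25% of its change in bond order. For the new bond, C6-H9 stands at 66% of its change in bond order. Concerning the two breaking bonds, the blind forecast that C5-C6 would be further along than C9-H9 at the transition state does not hold: at the transition state, C9-H9 is further along than C5-C6. As to where the saddle point lies between the two sides, this is a central transition state.

How high is the climb? The data set reports a barrier of 54.8 kcal/mol above the reactant. As for that height, the blind forecast of 72.0 kcal/mol for the barrier was 17.2 kcal/mol too high. Comparing the two sides yields a reaction energy that comes to 27.1 kcal/mol. The way back has a reverse barrier above the products' complex that comes to 27.7 kcal/mol.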